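The step is `[H]/[N:8]=[C:2](\N)N[O:9][C:1](=O)O>>N[C@:2]1([NH:8][C:1](=O)O)N[O:9]1`, and the drawing shows what sits at each reacting atom: C2 is the central carbon of a guanidine, bearing an amino group, a double bond to N8 and another nitrogen that links it to O9, while C1 is a carbonyl carbon with a hydroxyl group, joined to O9 on its other side. In this step, as in every member of its class, a carbon-nitrogen bond forms, a carbon-oxygen bond forms, a carbon-oxygen bond breaks and a carbon-nitrogen double bond becomes a single bond; the members are steps that start from one molecule, all from a public data set and recomputed here. For the class it counts which bonds change and which of them share an atom, nothing else in the molecule; no member has more than 9 non-hydrogen atoms.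

The reactant is one open chain that runs N8, C2, the linking nitrogen, O9, C1, and N8 carries a single hydrogen at one end of that run. One molecule does all the work here, with the two ends of the run joining up. The C1-N8 bond forms and the C1-O9 bond breaks, leaving C1 bonded to N8 and cut off from O9. The C2-O9 bond forms, and C2-N8 drops to a single bond. At the saddle point, C1, N8, C2 and O9 form a ring of four atoms. New in the product is a three-membered ring of C2, O9 and the linking nitrogen. C2 now bears four single bonds, and N8 now bears C1, C2 and its hydrogen.

The two barriers told here count from the minimum at the reactant end of the path; in this class one molecule passes through the saddle point; all at B3LYP-D3(BJ)/def2-SVP in the gas phase, the geometries and harmonic frequencies too. Vibrations keep half a quantum each even at absolute zero: the zero-point energy; its change on the way to the saddle point goes into the barrier. This step has an electronic barrier of 52.1 kcal/mol; with zero-point energy it stands at 51.3 kcal/mol: a correction of -0.8 kcal/mol. 64 of this class's steps give a median correction of -2.2 kcal/mol; their middle four fifths span -3.2 kcal/mol to -1.3 kcal/mol; the step told here lies over that range. For a further step of the class: its electronic barrier less 2.2 kcal/mol, margin 1.0 kcal/mol: enough in at least four of five counted steps. The rule's answer for this step is 49.9 kcal/mol, the calculated barrier 51.3 kcal/mol; they part by 1.4 kcal/mol: outside the margin.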